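`C[C:1]#[N+:5][CH2-:7].C/[CH:8]=[CH:6]\C(F)(F)F>>C[C:1]1=[N:5][CH2:7][C@H:8](C)[C@@H:6]1C(F)(F)F`

`C[C:1]#[N+:5][CH2-:7].C/[CH:8]=[CH:6]\CC#N>>C[C:1]1=[N:5][CH2:7][C@@H:8](C)[C@H:6]1CC#N`

Each of the two reactions drawn here, read from left to right, is a 1,3-dipolar cycloaddition of a nitrile ylide to an alkene.

Both reactions start from the same nitrile ylide. It is a chain of three atoms: C1, which carries a methyl group, is triple-bonded to N5, and N5 is joined to the methylene end C7. As drawn, N5 bears the positive formal charge and C7 the negative one. The partner in each reaction is an alkene with its double bond between C6 and C8. C8 carries a methyl group, and the group on C6 is drawn on the same side of the double bond as that methyl group. In both members, two bonds form, C1-C6 and C7-C8, and C6-C8 drops to a single bond; no bond is drawn as breaking. The one group that is changed sits on C6: a trifluoromethyl group in the trifluoromethyl member, and a methylene bearing a cyano group in the cyanomethyl member. C6 is one of the atoms that takes up a new bond, and the group stands directly on it. Each product is a five-membered ring of C1, N5, C7, C8 and C6, with a carbon-nitrogen double bond in the ring. C1 and C8 each retain their methyl group, C6 retains the varied group, and C7 is a ring methylene. C6 and C8 are stereocentres in both products.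

A barrier means, for both members, the height above the separated molecules; both levels use one set of geometries, optimised at B3LYP-D3(BJ)/def2-SVP; the kind of energy and the medium stay the same throughout: electronic energy, in the gas phase; no lower barrier is named where the two lie within 1.0 kcal/mol.

The barriers at M06-2X/def2-TZVP are 2.0 kcal/mol for the trifluoromethyl member and 4.8 kcal/mol for the cyanomethyl member, a gap of 2.8 kcal/mol with the trifluoromethyl member as the lower.

The trifluoromethyl member's barrier stands at 2.3 kcal/mol and the cyanomethyl member's at 5.0 kcal/mol at ωB97M-V/def2-TZVP; the trifluoromethyl member's is the lower by 2.7 kcal/mol.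

Set against M06-2X/def2-TZVP, ωB97M-V/def2-TZVP moves the trifluoromethyl member's barrier by +0.3 kcal/mol and the cyanomethyl member's by +0.2 kcal/mol; the gap between the two, counted as the cyanomethyl member's barrier less the trifluoromethyl member's, changes from +2.8 kcal/mol to +2.7 kcal/mol, by 0.1 kcal/mol.

Over 102 counted pairs, made of 130 reactions of this class, the same change of level moves a barrier by 0.3 kcal/mol in the median and a pair's gap by 0.2 kcal/mol, sizes without sign; eight of ten gaps move by 0.4 kcal/mol or less; 80 of the pairs have a gap that is called at M06-2X/def2-TZVP: at ωB97M-V/def2-TZVP the order is kept in 77 of these, turned round in none and too close to call in 3; the count takes in this pair too.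

As for a further pair of this class, the gap at ωB97M-V/def2-TZVP is estimated as the gap at M06-2X/def2-TZVP, plus or minus 0.4 kcal/mol in eight cases of ten; a barrier by itself moves by 0.3 kcal/mol in the median, more than a gap (0.2 kcal/mol) but less than twice as far; none of these numbers says how accurate either level is.

The gap of this pair moves by 0.1 kcal/mol, which lies within the 0.4 kcal/mol that covers eight cases of ten; the order of the two holds, with the trifluoromethyl member the lower at M06-2X/def2-TZVP as at ωB97M-V/def2-TZVP.

How often such an estimate holds was counted on some computed cases of the class; for further cases it may hold less often.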